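On seeing `CO[C:8]([CH:1]=[CH2:5])=[CH2:7].CC[C:3]#[C:6]C(=O)OC>>CC[C:3]1=[C:6](C(=O)OC)[CH2:7][C:8](OC)=[CH:1][CH2:5]1`, the forecaster thought of the methoxy group on C8. The forecaster reasoned that this group should raise the filled frontier orbital of the diene and gather its density at the adjacent end, C7. It reasoned that the ester group on C6 should lower the empty orbital of the alkyne and put the larger coefficient on the remote carbon, C3. To the forecaster the electronically preferred pairing would be C7 with C3. The forecaster judged the pairing of C7 with C6 and C5 with C3 to be mismatched and expected it to cost some energy. It thought that alkyne partners would also react less readily than the corresponding alkenes. From these two costs the forecaster inferred its figure for the barrier.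

The lengths of the two forming bonds were the next question. The forecaster argued that two effects would pull in opposite directions. C7 should be the more nucleophilic end of the diene, while C3 should be the more electrophilic carbon of the alkyne. The forecaster concluded that the two forming bonds would be nearly equal in length, with C5-C3 marginally shorter than C7-C6. The forecaster pictured long bonds, a partly bent triple bond and a flattened diene, and it concluded that the transition state would sit in the middle of the path.

The step drawn here, read from left to right, is a Diels-Alder reaction with an alkyne as the dienophile.

Turning an acyl group about its bond to the alkyne carbon can give more than one saddle point, and only one of them is given here, so its barrier is not shown to be the lowest; in a check of twelve reactions of ester and ketone alkynes (b3lyp-d3bj with def2-svp, three starts each, one group turned) two or three were found, the next about as high as the lowest on ten.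

Partner A is `[CH2:5]=[CH:1][C:8](=[CH2:7])OC`, which bears C1, C5, C7 and C8, and partner B is `CC[C:3]#[C:6]C(=O)OC`, which bears C3 and C6. In the drawn structures C8 carries the methoxy group and C7 is its methylene neighbour, while C1 links C8 to the other methylene end, C5. C6 carries the ester group and C3 carries the ethyl group. In the drawn product C5-C3 and C7-C6 close a six-membered ring, which keeps double bonds at C3-C6 and C1-C8, with C5-C1 and C8-C7 as single bonds.

The calculation can now take these questions one at a time, beginning with the geometry. Its saddle point carries a single imaginary frequency of 422i cm-1. C5-C3 makes up 61% of the stretching of the two forming bonds in the imaginary mode, and C7-C6 makes up 39% of the stretching of the two forming bonds in the imaginary mode. Along the path the bonds change in one stage.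

The optimised structure has C5-C3 at 2.18 Å at the transition state. The forecast of 2.25 Å for C5-C3 came out 0.07 Å too long, which counts as a hit. The other new bond stands at C7-C6 at 2.35 Å. The forecast of 2.30 Å for C7-C6 came out 0.05 Å too short, which counts as a hit. At the far end of the path the two ring bonds appear with C5-C3 at 1.51 Å at the product end of the path and C7-C6 at 1.52 Å.

The next question is where on the path the saddle point lies. Bond orders are Wiberg bond orders in the IAO basis and charges are IAO charges, at B3LYP-D3(BJ)/def2-SVP. Within the diene unit the saddle point has a C1-C8 bond order of 1.26 at the transition state, a C5-C1 bond order of 1.55 and a C8-C7 bond order of 1.49. The two alkyne carbons share a C3-C6 bond order of 2.38. The new ring bonds come in with a C5-C3 bond order of 0.35 and a C7-C6 bond order of 0.25. C5-C3 has covered 34% of the way to its product bond order, and C7-C6 has covered 25% of the way to its product bond order. On average the two forming bonds stand at 29% of their change in bond order. The blind forecast that the transition state would be central does not hold: this is an early transition state.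

That leaves the energies. For these, unless something else is named, an energy here is an electronic energy at ωB97M-V/def2-TZVP on geometries from B3LYP-D3(BJ)/def2-SVP in the gas phase and a barrier is counted from the separated molecules. The account of the saddle point divides into distortion and interaction: the 16.9 kcal/mol of electronic energy to distort partner A, the 14.0 kcal/mol of electronic energy to distort partner B and the electronic interaction energy of -15.1 kcal/mol between them add up to the barrier of 15.8 kcal/mol in electronic energy above the separated molecules at B3LYP-D3(BJ)/def2-SVP in the gas phase. Across the whole step the calculation places a -65.5 kcal/mol reaction energy between the separate, relaxed molecules of the two sides, in electronic energy at ωB97M-V/def2-TZVP//B3LYP-D3(BJ)/def2-SVP in the gas phase. For the climb itself it arrives at a barrier of 22.3 kcal/mol above the separated molecules, in electronic energy at ωB97M-V/def2-TZVP//B3LYP-D3(BJ)/def2-SVP in the gas phase. The blind forecast of 22.0 kcal/mol for the barrier in electronic energy above the separated molecules at ωB97M-V/def2-TZVP//B3LYP-D3(BJ)/def2-SVP in the gas phase came out 0.3 kcal/mol too low, which counts as a hit.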